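`[C:1]([c:2]1ccc[cH:3][c:7]1-[c:6]1[cH:4]cc(C2=NO[C@@H](C2)CNS(C(C)C)(=O)=O)c[c:8]1F)#N`
`c1n(c(cn1)[C@](C#Cc1ccc(cc1)C#N)(O)c1[cH:18][c:10]([c:15]([C:11]#N)cc1)-[c:13]1[c:12]([CH3:17])ccc[cH:9]1)C`

A: The moving part is a single bond joining the carbons of benzene rings, C7-C6 in `[C:1]([c:2]1ccc[cH:3][c:7]1-[c:6]1[cH:4]cc(C2=NO[C@@H](C2)CNS(C(C)C)(=O)=O)c[c:8]1F)#N`, molecule A, and C13-C10 in `c1n(c(cn1)[C@](C#Cc1ccc(cc1)C#N)(O)c1[cH:18][c:10]([c:15]([C:11]#N)cc1)-[c:13]1[c:12]([CH3:17])ccc[cH:9]1)C`, molecule B.
B: Where do your structures and energies come from?
A: OrbMol v2 (a neural network potential) provided both geometries and energies.
B: And which motion are we following in these drawings?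
A: Each shows the passage of two linked aromatic rings through a common plane.
B: What stands beside each axis?
A: Around C7-C6 of molecule A, C3 bears a hydrogen, C2 bears a cyano group, C4 bears a hydrogen and C8 bears a fluorine. Of the four atoms beside the axis of molecule B, C12 bears a methyl group, C9 bears a hydrogen, C15 bears a cyano group and C18 bears a hydrogen.
B: The cyano group and the hydrogens are common to both; the fluorine and the methyl group are where they part. Each of those sits on the ring opposite its cyano group.
A: At the saddle point C2 of molecule A faces C4 and C3 faces C8. Going through the plane brings C12 of molecule B past C18 and C9 past C15.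
B: Each cyano group passes a hydrogen on the other ring, then. How do the rings sit along the way?
A: Before the turn the angle between the two ring planes of molecule A is about 55°, at the transition state 0°, after the turn about 55°. The twist of one ring against the other of molecule B is about 60° before the turn, 0° at the saddle point and about 60° after the turn.
B: Let me read the labels first: H4 sits on C4, H9 on C9, H18 on C18, H17 belongs to the methyl group on C12, and C1 and C11 are cyano carbons. Which contacts appear?
A: Where C2 of molecule A passes C4, the nearest approach is C1···H4 at 2.11 Å. At the saddle point, where C12 of molecule B meets C18, H17···H18 is down to 1.89 Å. At the transition state, where C9 of molecule B meets C15, H9···C11 is down to 2.05 Å.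
B: What about the frame at the axis of molecule B?
A: Before the turn C13-C10 of molecule B is 1.49 Å, at the transition state 1.51 Å, after the turn 1.49 Å. Before the turn the angle C9-C13-C10 of molecule B is 119°, at the saddle point 118°, after the turn 119°. At the transition state the torsion angle C12-C13-C10-C15 of molecule B comes to 180°.
B: Now the energies.
A: Gas-phase electronic energy is meant, measured from the first minimum. The computation yields a 7.9 kcal/mol barrier for molecule A and a saddle point 12.9 kcal/mol above the start for molecule B. Each barrier comes from one starting conformer only.
B: Do start and end differ?
A: The end minus the start of molecule A is 0.0 kcal/mol, too little to call one the lower. End minus start of molecule B is 0.4 kcal/mol, too little to call one the lower.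
B: How do the barriers compare?
A: Molecule A passes over a barrier 5.0 kcal/mol lower than that of molecule B.
B: Away from the axis, molecule A carries a dihydroisoxazole ring with a sulfonamide side chain, and molecule B an imidazole ring and an alkyne on a carbon bearing a hydroxyl group. Does the gap belong to the axis alone?
A: These molecules differ in more than the groups next to the axis.
B: Was one route the whole story?
A: One saddle point was found per molecule, and others may exist.
B: And which reference method stands behind the calculation?
A: The potential stands in for ωB97M-V/def2-TZVPD.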